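Look at the left side of `O=[C:9]1[CH:6]=[C:3](c2cccc(Cl)c2)[CH2:1]1>>O=[C:9]=[CH:6][C:3](c1cccc(Cl)c1)=[CH2:1]`: an oxygen sits double-bonded on C9, a meta-chlorophenyl group on C3, one hydrogen on C6 and two hydrogens on C1. As drawn, from left to right, this step is an electrocyclic ring opening of a cyclobutenone to a vinylketene. The starting material `O=[C:9]1[CH:6]=[C:3](c2cccc(Cl)c2)[CH2:1]1` is a four-membered carbon ring in which C9, the carbonyl carbon, is joined to C6 and C1, and C3 carries the double bond to C6 and a single bond to C1. C9-C1 breaks, and the ring opens to the chain `[CH2:1]=[C:3]([CH:6]=[C:9]=O)c1cccc(Cl)c1`. C9-C6 rises to a double bond, and C9 then has two double bonds, one to oxygen and one to C6, the ketene unit. C3-C1 rises to a double bond, leaving C1 as a methylene end, and C6-C3 drops to a single bond. In the product, C6 is the link between the ketene unit and the alkene carbon C3. The geometries are those optimised in the gas phase, and a solvent model enters by single-point energies on them; the level is B3LYP-D3(BJ)/def2-SVP throughout, and the kind of energy is electronic; each barrier stands above the reactant at its lowest located minimum. This step has a barrier of 25.2 kcal/mol in the gas phase and one of 27.3 kcal/mol in a conductor-like polarizable continuum model of acetonitrile: a change of +2.1 kcal/mol. Among the steps counted for the class, 919 in all, the shift of the barrier has +1.4 kcal/mol as its median and +0.4 kcal/mol to +2.1 kcal/mol as the span of eight in ten; this step, itself counted, lies at the upper edge of that span. Where a further step of this class comes in, the class's rule gives that step's barrier in the conductor-like model of acetonitrile as the one in the gas phase plus 1.4 kcal/mol, the margin being 1.0 kcal/mol, the farthest that the span runs from its median; that margin is on the change of medium alone; with 1.0 kcal/mol of margin on 1.4 kcal/mol, eight cases of ten share the sign of the shift, while its size runs from +0.4 kcal/mol to +2.1 kcal/mol. For the step at hand, 25.2 kcal/mol plus 1.4 kcal/mol gives 26.6 kcal/mol, and the calculation in the conductor-like model of acetonitrile has 27.3 kcal/mol, so that 0.7 kcal/mol lies between the two, inside the margin; had nothing been added, 2.1 kcal/mol would lie between the two.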